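On seeing `C/C=C(/C)N` beside `O=CO`, the forecaster thought of a double hydrogen transfer from the amine partner to the acid through a ring of eight reacting atoms. As drawn, the reaction is `O[CH:3]=[O:4].C/[C:11](=[CH:7]/[CH3:1])[NH2:6]>>[H]/[N:6]=[C:11](\C)[CH:7]=[CH2:1].O[CH2:3][OH:4]`. Four bonds to hydrogen change between the reactant and product pictures. C1-H1 breaks and H1-C3 forms. N6-H6 breaks and H6-O4 forms. In the products `[H]/N=C(\C)C=C` and `O[CH2:3][OH:4]`, the carbon chain and the nitrogen carry their double bonds in new places, and O4 is drawn with a single bond to C3.

The forecaster reasoned that the lone pair on nitrogen pushes electron density through C11 and C7 toward C1, so that H1 should leave C1 with hydride character. It reasoned that H6 should go to O4 as a proton. The forecaster argued that the acid is the less willing partner, because its carbon-oxygen double bond was thought to be strong and to give up much of that strength in the product. The forecaster judged that a carbon-hydrogen bond and a nitrogen-hydrogen bond must both be broken with only partial compensation at the saddle point, and a high barrier was therefore expected. It thought that the push from nitrogen and the pull from oxygen would keep this barrier somewhat below that of a purely hydrocarbon transfer. The forecaster assumed a step that costs energy overall, and from this it inferred that the transition state should look more like the products than like the reactants. For H1 it pictured a position roughly equidistant between C1 and C3, and it expected a slight advance toward C3.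

The RGD1 data set gives the saddle point and the energies: electronic energies at B3LYP-D3/TZVP in the gas phase, each side as the set optimised it, each molecule on its own. Ours, on the set's geometries, are the bond orders (Wiberg, IAO basis) and the IAO charges, at B3LYP-D3(BJ)/def2-SVP. The set assigned the saddle point to this reaction with a trained classifier, and it reports no path followed from it at a DFT level.

The geometry of the hydride-like transfer comes next. The optimised saddle point has H1-C3 at 1.22 Å at the transition state. On this forming bond, the forecast of 1.40 Å for H1-C3 was 0.18 Å too long. The bond that gives up the same hydrogen appears as C1-H1 at 1.63 Å. The forecast of 1.38 Å for C1-H1 was 0.25 Å too short. The other hydrogen is found with N6-H6 at 1.14 Å and H6-O4 at 1.38 Å.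

The bond orders describe the same picture in shares of change. For the hydrogen between the two carbon atoms, C1-H1 has made 74% of its change in bond order, and H1-C3 has made 70% of its change in bond order. For the hydrogen between nitrogen and oxygen, N6-H6 has made 34% of its change in bond order, and H6-O4 has made 33% of its change in bond order. Setting the two transfers side by side, at the transition state, H1-C3 is further along than H6-O4, and at the transition state, N6-H6 is less advanced than C1-H1. The skeleton shows C1-C7 with a bond order of 1.52 at the transition state, C11-C7 with a bond order of 1.26 and C11-N6 with a bond order of 1.53. The acid partner has C3-O4 with a bond order of 1.25. Over all four bonds to hydrogen, the four forming and breaking bonds have made 53% of their change in bond order on average. As to the position of the saddle point, the blind forecast that the transition state would be late does not hold: this is a central transition state.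

The energies close the account. The two sides of the reaction differ by a reaction energy that comes to 19.5 kcal/mol. The way back has a reverse barrier of 18.0 kcal/mol above the separate products. In the forward direction the data set reports a barrier above the separate reactants that comes to 37.5 kcal/mol. For this quantity, the blind forecast of 38.0 kcal/mol for the barrier was 0.5 kcal/mol too high, which counts as a hit.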